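Which bonds change in `C[C@@H:7]1[CH:8]=[C:2](C2CCC2)[O:3]1>>C/[CH:7]=[CH:8]/[C:2](C1CCC1)=[O:3]`, and what does the barrier of this step come to in two kinds of calculation? In the reactant `C[C@@H:7]1[CH:8]=[C:2](C2CCC2)[O:3]1`, C7 carries a methyl group and one hydrogen, C8 carries one hydrogen, C2 carries a cyclobutyl group, and O3 carries no substituent. The step drawn here, read from left to right, is a four-electron ring opening of a 2H-oxete. The ring of the reactant has four members, one oxygen and three carbons. O3 is bonded to C2 and to C7, C7 is bonded to C8, and C8 is joined to C2 by the one double bond of the ring, so C2 carries both the oxygen and the double bond. C7 is the saturated ring carbon and a stereocentre as drawn. The cyclobutyl group is a second ring of four members, all carbon; none of its bonds changes, and the methyl group keeps its bond to C7. All four bonds of the oxygen ring change. O3-C7 breaks, and no bond forms as drawn. O3-C2 rises to a double bond. C2-C8 drops to a single bond. C8-C7 rises to a double bond. The product `C/[CH:7]=[CH:8]/[C:2](=[O:3])C1CCC1` is an open-chain ketone: O3 is a carbonyl oxygen bound to C2 alone, C2 bears the cyclobutyl group and C8, and the new double bond C8-C7 is drawn trans, with the methyl group on C7 and the carbonyl carbon C2 on C8. The stereocentre at C7 is gone, and one hydrogen stays on each of C7 and C8. Geometries from B3LYP-D3(BJ)/def2-SVP; on them electronic energies in the gas phase, barriers from the reactant at its lowest located minimum. -2.5 kcal/mol: by so much this step's barrier moves from B3LYP-D3(BJ)/def2-SVP, 24.7 kcal/mol, to B3LYP-D3(BJ)/def2-TZVP, 22.2 kcal/mol. Of its class 206 steps are computed alike: for them that move has a median of -1.8 kcal/mol, and eight of ten lie between -2.4 kcal/mol and -1.3 kcal/mol: this step lies under the lower end of that span. The barrier at B3LYP-D3(BJ)/def2-SVP with the class's median added came within 0.6 kcal/mol of the barrier at B3LYP-D3(BJ)/def2-TZVP in eight of ten or more of these steps: allow for as much on a next step of the class. For this step the sum did not come within the allowance: 22.9 kcal/mol, 0.7 kcal/mol from its barrier at B3LYP-D3(BJ)/def2-TZVP.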